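A sceptic trusts the drawing before anything else, so start there: `Cl[C:1]#[CH:7].C[S:9][OH:4]>>C[S@@:9](/[CH:7]=[CH:1]/Cl)=[O:4]`. Read the left side atom by atom. On the alkyne, C1 carries the chlorine, C7 carries a hydrogen of its own, and C1-C7 is drawn as a triple bond. On the other partner, S9 carries a methyl group and is joined to O4, and O4 carries H4. Now the right side. Which carbon takes which atom? The drawing settles that: the former H4 stands on C1, beside the chlorine, and S9 is joined to C7. S9 keeps its methyl group and keeps O4, with S9-O4 going from single to double, C7 keeps its own hydrogen, and C1-C7 is drawn double. Two bonds form, C1-H4 and C7-S9, and one breaks, O4-H4. The atoms concerned are S9, O4, H4, C1 and C7.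

The step drawn here, read from left to right, is a syn addition of a sulfenic acid to an alkyne over five centres, giving the vinyl sulfoxide.

The two ends of a drawing say nothing of the way between them, and that way needs testing. Two conventions have to be stated before any number is trusted. The setting, unless another is named: electronic energy, B3LYP-D3(BJ)/def2-SVP, the gas phase, with a barrier measured from the complex of the two partners. By bond order is meant the Wiberg bond order in the IAO basis, by charge the IAO charge.

Take H4 and S9: how far do they stand from C1 and C7 at the point nearest the start of the stretch? 1% into the stretch of the path in which the bonds change, the electronic energy at B3LYP-D3(BJ)/def2-SVP in the gas phase stands at 6.7 kcal/mol above the complex of the two partners; C1-H4 is 2.02 Å long (bond order 0.05), C7-S9 is 2.79 Å long (0.08), O4-H4 is 0.98 Å long (0.81).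

Next, the saddle point between the two ends. Where does the transition state lie? 41% of the stretch of the path in which the bonds change lies before the transition state. How high does it stand? The saddle point has a 14.5 kcal/mol barrier in electronic energy above the complex of the two partners at B3LYP-D3(BJ)/def2-SVP in the gas phase. Beside it stands an 18.4 kcal/mol barrier in electronic energy above the complex of the two partners at ωB97M-V/def2-TZVP//B3LYP-D3(BJ)/def2-SVP in the gas phase. How far have C1-H4, C7-S9 and O4-H4 come by then? Early or late is judged here by the bond orders: on average the three forming and breaking bonds have come 33% of their way at the transition state (early under 40%, late over 60%), which makes it early; the place on the way, in per cent of the stretch, is a second measure.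

Now the migrating hydrogen, which a sceptic will want to see on both its bonds. Does H4 leave O4 and reach C1 in turn, or do O4-H4 and C1-H4 change together? Along the path O4-H4 and C1-H4 change together. Is one of those two bonds further along at the transition state? C1-H4 and O4-H4 are about equally far along at the transition state. What of C7-S9, the other new bond: where does it reach the midpoint of its change? C7-S9 reaches half of its change at 45% of the stretch of the path in which the bonds change. The path has a single stage.

Now return to H4, O4 and S9: where do they stand at the point nearest the close of the stretch? 98% into the stretch of the path in which the bonds change, the electronic energy at B3LYP-D3(BJ)/def2-SVP in the gas phase stands at 18.5 kcal/mol below the complex of the two partners; C1-H4 is 1.10 Å long (bond order 0.86), C7-S9 is 1.89 Å long (0.81), O4-H4 is 1.88 Å long (0.06). From the point at 98% of that stretch the energy has 7.4 kcal/mol yet to fall to the minimum at the product end of the path. The calculation gives a -25.9 kcal/mol reaction energy in electronic energy between the minima at the two ends of the path at B3LYP-D3(BJ)/def2-SVP in the gas phase. The def2-SVP basis is too small for the bonds of oxidised sulfur. B3LYP-D3(BJ)/def2-SVP puts this step's reaction energy too high: on the same geometries ωB97M-V/def2-TZVP gives -33.3 kcal/mol.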